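`Cl/[CH:5]=[CH:1]\[CH:8]=[CH2:4].N#C[C:2]#[CH:6]`

Chlorine sits on C5, an end carbon of the diene `Cl/[CH:5]=[CH:1]\[CH:8]=[CH2:4]`, and a cyano group sits on C2 of `N#C[C:2]#[CH:6]`, whose other alkyne carbon, C6, bears one hydrogen. The product side is one molecule, `N#C[C:2]1=[CH:6][C@@H:5](Cl)[CH:1]=[CH:8][CH2:4]1`. The step drawn here, read from left to right, is a Diels-Alder reaction with an alkyne as the dienophile. The diene's other end, C4, carries two hydrogens. On the left, the chlorine on C5 is drawn cis to C8 across the double bond C1-C5. C4 bonds to C2 and C5 bonds to C6: C4-C2 and C5-C6 are the new bonds, and they close a six-membered ring. Inside the diene, C1-C5 and C4-C8 each drop to a single bond, and C8-C1 rises to a double bond. C2-C6, triple on the left, drops to a double bond. On the product side C5 is a stereocentre, drawn with one defined configuration, bearing chlorine and one hydrogen. One set of geometries, optimised at B3LYP-D3(BJ)/def2-SVP, serves both levels; the comparison is of electronic energies in the gas phase; reaction energies are differences between the separate, relaxed molecules of the two sides. At M06-2X/def2-TZVP this step's reaction energy is -63.7 kcal/mol; at ωB97M-V/def2-TZVP it is -66.9 kcal/mol; the shift is -3.2 kcal/mol. Over 121 counted steps of this class, the shift has its median at -4.1 kcal/mol; -5.1 kcal/mol to -3.3 kcal/mol holds eight of ten; this step, one of those counted, lies over that span. On a further step of the class, its reaction energy at M06-2X/def2-TZVP less 4.1 kcal/mol stands for the one at ωB97M-V/def2-TZVP; the margin is 1.0 kcal/mol, that span's farthest reach from its median; what the margin covers is the shift's spread among the counted steps, not the error of either level. Applied to this step, the rule turns -63.7 kcal/mol into -67.8 kcal/mol (less 4.1 kcal/mol); the calculation at ωB97M-V/def2-TZVP has -66.9 kcal/mol; the difference, 0.9 kcal/mol, is inside the margin; since the margin is the span's longer side, a step beyond the end nearer the median can still lie inside it.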